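Seeing `C=[C:3]=[CH:5][CH:8](C)N` beside `[CH2:2]=[C:4](C)C`, the forecaster thought at once of a hydrogen handed between two molecules around a ring of reacting atoms. What do the drawn structures themselves require? C4-C3 forms and C2-H8 forms, while C8-H8 breaks. In the product `C=[C:3](/[CH:5]=[C:8](/C)N)[C:4](C)(C)[CH3:2]` the former H8 sits on C2, and C4 carries three methyl groups and C3. C8-C5 rises to a double bond. C3-C5 drops to a single bond. C4-C2 drops to a single bond as well. The amino group stands on C8.

How high should the barrier be? The forecaster reasoned that an alkene without any activating group would make a reluctant acceptor. It thought that bonding at the substituted carbon C4 should cost extra, because any positive charge would sit more happily on C4 than on C2. The forecaster argued that other features should pull the barrier down again. It thought the amino group would weaken the bond from C8 to H8. It reasoned that the central carbon of the allene should be reactive and that the conjugated product should make the step release energy. The forecaster concluded that these effects would roughly offset one another.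

Where would the hydrogen be found at the saddle point? The forecaster assumed that C2 would take up the hydrogen readily only once the carbon-carbon bond had developed. It expected H8 to lie closer to C8 than to C2. The forecaster inferred from that small stretch and from the energy release that the transition state would be early.

Bond orders (Wiberg, IAO basis) and IAO charges are ours, at B3LYP-D3(BJ)/def2-SVP on the geometries of the RGD1 data set. The saddle point and the energies are that set's own: electronic energies at B3LYP-D3/TZVP in the gas phase, each side as the set optimised it, each molecule on its own. The set assigned the saddle point to this reaction with a trained classifier, and it reports no path followed from it at a DFT level.

What has to be known before anything else is the position of the hydrogen. On the side of the receiving carbon, the optimised saddle point has C2-H8 measuring 1.33 Å at the transition state. The forecast of 1.47 Å for C2-H8 came out 0.14 Å too long, which counts as a hit. And the bond that gives the hydrogen up? The same structure shows C8-H8 measuring 1.42 Å. On that distance, the forecast of 1.30 Å for C8-H8 came out 0.12 Å too short, which counts as a hit. Even so, the guess that H8 would lie closer to C8 than to C2 does not hold. The third contact closes the ring of six reacting atoms, with C4-C3 measuring 2.56 Å.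

A length alone does not say how much bonding there is. The bond orders answer that: the two bonds to the hydrogen come with a C2-H8 bond order of 0.50 and a C8-H8 bond order of 0.39. Between the two carbon atoms there is a C4-C3 bond order of 0.26. What share of its whole change does each figure stand for? For the bonds to the hydrogen, C2-H8 has made 52% of its change in bond order, and C8-H8 has made 58% of its change in bond order. For the carbon-carbon contact, C4-C3 has made 27% of its change in bond order. Set against either bond to the hydrogen: C2-H8 is further along than C4-C3 at the transition state, and at the transition state, C4-C3 is less advanced than C8-H8. The guess that the carbon-carbon bond would develop before C2 took up the hydrogen does not hold. Over all of them, the three forming and breaking bonds have made 46% of their change in bond order on average at the transition state. As to where that puts the saddle point, the blind forecast that the transition state would be early does not hold: this is a central transition state.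

The energies remain. How do the two sides compare? The calculation gives a reaction energy of -38.5 kcal/mol. The way back has a 73.9 kcal/mol reverse barrier above the product. In the forward direction the climb comes out as a 35.4 kcal/mol barrier above the separate reactants. The blind forecast of 36.0 kcal/mol for the barrier came out 0.6 kcal/mol too high, which counts as a hit.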